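`C[C:4](=O)[N:9]1C[CH2:5]1`

An acetyl group sits on N9, the nitrogen of a three-membered ring made of N9, C5 and one further ring carbon. The carbonyl carbon C4 carries the methyl group and the oxygen, and it is joined to N9. C5 stands next to N9 and bears the hydrogen H5, the atom to keep an eye on here. Apart from the acetyl group, the ring has no other substituent. The reaction as drawn is `C[C:4](=O)[N:9]1C[CH2:5]1>>C[CH:4]=O.C1[N:9]=[CH:5]1`.

Reading across the arrow, H5 moves from C5 to C4. The C4-H5 bond forms, the C5-H5 bond breaks, the C4-N9 bond breaks, and N9-C5 rises to a double bond. Out come acetaldehyde and a three-membered ring with a carbon-nitrogen double bond inside it. In the transition state the reacting atoms C4, H5, C5 and N9 form a ring of four atoms.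

The forecaster, working from the drawing alone, had several things to weigh. The forecaster reasoned that so cramped an arrangement would give poor overlap for the moving hydrogen and would make the step costly. It thought the products unfavourable as well, with a double bond forced into the small ring and only one new carbon-hydrogen bond to pay for the lost bond to nitrogen. The forecaster argued that a pyramidal nitrogen would loosen C4-N9 somewhat and would keep the barrier from climbing further.

The forecaster pictured C4-N9 stretching and leaving positive character on C4. That carbon would then pull H5 off C5 as something like a hydride. So C5-H5 should weaken before H5 got close enough to bond to C4, and the loss of C5-H5 would run ahead of the formation of C4-H5. The forecaster argued that a strongly uphill step should have a transition state that looks like the products. That transition state would then be late, with C4-N9 nearly gone. The forecaster expected no pause and no hidden intermediate, only one continuous motion in a single stage.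

Now the path itself, walked from the reactant end. Energies are given in electronic energy at B3LYP-D3(BJ)/def2-SVP in the gas phase, unless something else is named, and a barrier is counted from the minimum at the reactant end of the path. Bond orders are Wiberg bond orders in the IAO basis.

The place to begin is near the start of the stretch, with C4-H5, C5-H5 and C4-N9 in view. 4% into the stretch of the path in which the bonds change, the electronic energy at B3LYP-D3(BJ)/def2-SVP in the gas phase stands at 14.6 kcal/mol above the minimum at the reactant end of the path; C4-H5 is 2.16 Å long (bond order 0.01), C5-H5 is 1.10 Å long (0.93), C4-N9 is 1.55 Å long (0.93).

Where does the transition state lie? The transition state lies at 65% of the stretch of the path in which the bonds change. The blind forecast that the transition state would be late does not hold: judged by how far the bond changes have come, the transition state is central. Around C4, at the transition state, C4-N9 is further along than C4-H5.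

How high is that saddle point? The climb to it comes out as an 88.6 kcal/mol barrier in electronic energy above the minimum at the reactant end of the path at B3LYP-D3(BJ)/def2-SVP in the gas phase. Beside it stands an 89.6 kcal/mol barrier in electronic energy above the minimum at the reactant end of the path at ωB97M-V/def2-TZVP//B3LYP-D3(BJ)/def2-SVP in the gas phase. As for the height, the blind forecast of 70.0 kcal/mol for the barrier in electronic energy above the minimum at the reactant end of the path at B3LYP-D3(BJ)/def2-SVP in the gas phase was 18.6 kcal/mol too low.

Do the bonds change together or one after the other? Taking the three bonds by their midpoints, C4-H5 is half changed at 65% of the stretch of the path in which the bonds change; C5-H5 is half changed at 62% of that stretch; C4-N9 is half changed at 52% of that stretch. For the two bonds to H5, the blind forecast that C5-H5 would change before C4-H5 along the path stays open: the calculation does not settle it. The forecast that the path would run in one stage holds: along the path the bonds change in one stage.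

One more place is worth a look, on the far side of the saddle point, with the same three bonds in view. 76% into the stretch of the path in which the bonds change, the electronic energy at B3LYP-D3(BJ)/def2-SVP in the gas phase stands at 82.1 kcal/mol above the minimum at the reactant end of the path; C4-H5 is 1.18 Å long (bond order 0.71), C5-H5 is 1.64 Å long (0.13), C4-N9 is 2.10 Å long (0.23). At 76% of that stretch the path is not yet at its end: the energy there lies 40.0 kcal/mol above the minimum at the product end of the path. The step has a reaction energy of 42.1 kcal/mol in electronic energy between the minima at the two ends of the path at B3LYP-D3(BJ)/def2-SVP in the gas phase.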